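The bonds to be made and broken in this case are named by the labelled atoms of `O=[C:2]1[CH:5]=[C:4](Cl)[C@H:7]1Oc1ccccc1>>O=[C:2]=[CH:5]/[C:4](Cl)=[CH:7]\Oc1ccccc1`. As drawn, from left to right, this step is an electrocyclic ring opening of a cyclobutenone to a vinylketene. The reactant is a four-membered ring whose atoms run C2, C5, C4, C7 and back to C2. C2 is the carbonyl carbon of that ring, doubly bonded to its oxygen and singly bonded to C5 and to C7. C5 carries one hydrogen and is joined to C4 by the double bond of the ring. C4 bears the chlorine atom and has no hydrogen. C7 is the saturated ring atom: it holds one hydrogen and a phenoxy group, attached through the ether oxygen, and it is the one stereocentre drawn in the molecule. The phenyl ring of that group and the carbonyl oxygen keep the bonds they have as drawn.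

One bond breaks and none forms between separate atoms: C2-C7 breaks, and this opens the four-membered ring to a chain. C2-C5 rises to a double bond, and C2 now bears two double bonds, one to oxygen and one to C5. C4-C7 rises to a double bond, so the chlorine atom and the phenoxy group stand at the two ends of a new alkene, and the stereocentre at C7 is gone. C5-C4 drops to a single bond, the link between the ketene unit and that alkene. Both barriers are electronic energies in the gas phase, counted from the reactant at its lowest located minimum, on geometries from B3LYP-D3(BJ)/def2-SVP. Between M06-2X/def2-TZVP and ωB97M-V/def2-TZVP this step's barrier moves by +0.8 kcal/mol: from 33.2 kcal/mol to 34.0 kcal/mol. Among the 578 steps of its class computed alike the median move is +0.8 kcal/mol; between +0.4 kcal/mol and +1.2 kcal/mol lie eight of ten: this step lies inside that span. A next step of this class computed alike: its barrier at M06-2X/def2-TZVP plus the class's median, give or take 0.4 kcal/mol, is what to expect at ωB97M-V/def2-TZVP: it held in eight of ten or more of these steps. Tried on this step: 34.0 kcal/mol expected, 34.0 kcal/mol found at ωB97M-V/def2-TZVP: off by 0.0 kcal/mol, inside the allowance.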